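The bonds to be made and broken stand in the labelled reaction `COC(=O)[C:1]1=[CH:2][C@@H:7]2[C:10](=O)[O:9][C@H:3]1[CH:8]=[C:6]2c1ncco1>>COC(=O)[c:1]1[cH:2][cH:7][c:6](-c2ncco2)[cH:8][cH:3]1.O=[C:10]=[O:9]`: C7-C10 and C3-O9 break, and every other change lies between atoms already joined. The step drawn here, read from left to right, is a retro-Diels-Alder loss of carbon dioxide from the bicyclic adduct of a 2-pyrone and an alkyne. The reactant is built on a six-membered carbon ring, C1, C2, C7, C6, C8 and C3, and C7 and C3 are its two bridgehead carbons, each bearing one hydrogen. A lactone bridge of two atoms spans them: C7 is bonded to the carbonyl carbon C10, C10 to O9, and O9 to C3. The path from C3 to C7 through C1 and C2 holds the double bond C2-C1, with the methyl ester group on C1 and one hydrogen on C2. The path through C8 and C6 holds the double bond C6-C8, with one hydrogen on C8 and on C6 an oxazole ring, joined through its carbon between nitrogen and oxygen. Loss of the bridge leaves C7 bonded only to C2, C6 and its hydrogen, and C3 only to C1, C8 and its hydrogen. The new ring is a benzene ring, with the ester group and the oxazole para to each other. C10, stripped of C7, now bears only its two oxygens, and O9-C10 rises to a double bond in the carbon dioxide that departs. Electronic energies in the gas phase, barriers from the reactant at its lowest located minimum; both levels on geometries from B3LYP-D3(BJ)/def2-SVP. At B3LYP-D3(BJ)/def2-SVP this step's barrier is 15.3 kcal/mol, at B3LYP-D3(BJ)/def2-TZVP 13.8 kcal/mol: a move by -1.5 kcal/mol. That move has a median of -1.6 kcal/mol in its class (357 steps computed alike) and runs from -2.0 kcal/mol to -1.3 kcal/mol in eight of ten: this step lies inside that span. In eight of ten or more of these steps the class's median, added to the barrier at B3LYP-D3(BJ)/def2-SVP, gave the barrier at B3LYP-D3(BJ)/def2-TZVP to within 0.4 kcal/mol: on a next step of the class computed alike allow for that much. This step's own barriers, 15.3 kcal/mol at B3LYP-D3(BJ)/def2-SVP and 13.8 kcal/mol at B3LYP-D3(BJ)/def2-TZVP, differ by 1.5 kcal/mol; with the median added the sum reads 13.7 kcal/mol and misses by 0.1 kcal/mol: within the allowance. This step is itself among the 357 steps counted.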